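The case is drawn here: `c1ccc(-c2[nH][c:8]([CH3:1])[c:4](-[c:9]3[cH:3]ccc[c:10]3[F:7])[c:6]2-[c:2]2ccccc2)cc1`. Begin at the phenyl ring at one end of the drawing. It is bonded to a carbon of a five-membered ring that holds a single nitrogen, and that nitrogen carries a hydrogen. Past the nitrogen lies C8, which carries a methyl group, and then C4. The last labelled atom of this ring, C6, holds a second phenyl ring through C2 and closes the circuit back to the first carbon. From C4 the bond C4-C9 leads out to a third six-membered ring, and this bond is the moving part. No bond forms or breaks: this is a turn about the bond between two aromatic rings, through the plane. Around C4-C9, C6 bears an aryl ring, C8 bears a methyl group, C3 bears a hydrogen and C10 bears a fluorine. Behind energies and geometries stands OrbMol v2 (a neural network potential).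

The drawing leaves several questions open. How far from the plane do the two end forms sit, and how near to it does the top of the barrier come? Which edge carries the tighter contact, the methyl edge or the fluorine edge? Does the bond C4-C9 stretch, and does the angle at C9 open? What is the barrier, and does either end form lie below the other?

Going through the plane brings C8 past C3 and C6 past C10. A second flat form, C8 beside C10, was left out. At the top of the barrier the twist about C4-C9 comes to 3°; it is about 50° in the starting form and about 55° in the final form. The torsion angle C8-C4-C9-C10 measures 179° at the top of the barrier.

The contacts come next. At the top of the barrier, where C8 meets C3, H1···H3 is down to 2.03 Å. On the edge where C6 faces C10, the closest contact at the top of the barrier is C2···F7 at 2.58 Å.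

Two readings then cover the frame around the moving bond. In the starting form C4-C9 is 1.47 Å, at the top of the barrier 1.49 Å, in the final form 1.47 Å. At the top of the barrier the angle C4-C9-C3 comes to 121°; it is 121° in the starting form and 122° in the final form.

The energies come last. Barriers start from the starting minimum, in gas-phase electronic energy. The passage through the plane carries a barrier of 13.3 kcal/mol. The path was traced from one starting conformer. End minus start is 0.7 kcal/mol, too little to call one the lower. The potential approximates ωB97M-V/def2-TZVPD.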